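Two bonds at silicon carry the reaction `C[SiH:8](C)[CH2:7]/[CH:9]=[CH:6]/c1ccc([N+](=O)[O-])cc1>>C[SiH:8](C)[C@@H:6](c1ccc([N+](=O)[O-])cc1)[CH:9]=[CH2:7]`. Si8-C6 forms. Si8-C7 breaks. The silicon group travels from one end of a three-carbon chain to the other. That chain runs C7, C9, C6. In the starting molecule, C7 is a methylene carbon, bonded to Si8 and to C9. Si8 bears two methyl groups and one hydrogen. C9 bears one hydrogen and is joined to C6 by a double bond, with C7 and the aryl ring trans across it. C6 bears one hydrogen and a benzene ring, and that ring carries a nitro group para to the chain. Two carbons, C7 and C9, stand between Si8 and C6 as drawn. In the chain itself, C7-C9 rises to a double bond and C9-C6 drops to a single bond. What is new in the product is a terminal vinyl group made of C9 and C7, and a carbon C6 that now bears silicon, the aryl ring, the vinyl group and one hydrogen. C6 is a stereocentre, drawn as one mirror form.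

This reaction's class has a card (a summary in numbers, counted over reactions of one class), which rests on 33 reactions of our own computing; each is, as drawn, a 1,3-silyl shift of an allylsilane; these reactions all start from an (E)- or (Z)-3-substituted allylsilane with three hydrogens on silicon, an (E)-3-substituted allyldimethylsilane, or an (E)-crotylsilane with two hydrogens and an aryl or tert-butyl group on silicon. A barrier counts from the minimum at the reactant end of the path; all energies are electronic, at ωB97M-V/def2-TZVP//B3LYP-D3(BJ)/def2-SVP in the gas phase. The card's barriers have a median of 47.1 kcal/mol; eight of ten lie between 45.4 kcal/mol and 49.9 kcal/mol. With each member left out in turn, the median of the others misses its barrier by 1.8 kcal/mol on the mean and comes within two kcal/mol for 76% of them. Made without this reaction, the estimate is 47.2 kcal/mol. The calculation on this reaction itself puts the barrier at 46.3 kcal/mol. That lies inside the span of the card's middle eight tenths. The estimate missed by 0.9 kcal/mol, too high; that is smaller than the card's mean error of 1.8 kcal/mol. At the saddle point, the card has Si8-C6 between 2.29 Å and 2.40 Å in eight of ten reactions and estimates 2.36 Å; calculated: 2.40 Å; the card has Si8-C7 between 2.33 Å and 2.49 Å in eight of ten reactions and estimates 2.37 Å; calculated: 2.52 Å.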